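Two bonds have to be made in `FC(F)[C:2]#[N+:1][CH2-:6].COC(=O)[C:9]#[N:3]>>COC(=O)[C:9]1=[N:3][CH2:6][N:1]=[C:2]1C(F)F`: C2-C9 and C6-N3. No bond on the drawing breaks outright. C2 is the carbon that carries the difluoromethyl group, and C6 is the methylene end of `[CH2-:6][N+:1]#[C:2]C(F)F`, with N1 lying between them. In `COC(=O)[C:9]#[N:3]`, C9 carries the ester group and N3 is the nitrogen of the cyano group. Join C2 to C9 and C6 to N3, and a ring of five atoms closes: C2, C9, N3, C6 and N1. C9-N3 and N1-C2 are each drawn as a triple bond on the left and as a double bond in that ring.

As drawn, from left to right, this step is a 1,3-dipolar cycloaddition of a nitrile ylide to a cyano group.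

Two things are open for anyone planning around this step. How high is the climb to the saddle point? And how much does that figure depend on the level behind it? I want each figure with its name attached, the way I want a yield with its conditions. The saddle point and the minima on both sides were optimised at B3LYP-D3(BJ)/def2-SVP, the geometry's own level. Every other level in this account is a single point on those geometries.

Unless something else is named, barriers are counted from the complex of the two partners and given in electronic energy, in the gas phase, at B3LYP-D3(BJ)/def2-SVP. For the step as drawn, the calculation gives a barrier that comes to 9.3 kcal/mol in electronic energy above the complex of the two partners at B3LYP-D3(BJ)/def2-SVP in the gas phase. The ledger for the whole step shows a reaction energy that comes to -56.9 kcal/mol in electronic energy between the minima at the two ends of the path at B3LYP-D3(BJ)/def2-SVP in the gas phase.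

What happens if the basis set stays as it is? The next single point brings a barrier that comes to 10.1 kcal/mol in electronic energy above the complex of the two partners at B3LYP/def2-SVP//B3LYP-D3(BJ)/def2-SVP in the gas phase. For the whole step, it shows a reaction energy that comes to -56.0 kcal/mol in electronic energy between the minima at the two ends of the path at B3LYP/def2-SVP//B3LYP-D3(BJ)/def2-SVP in the gas phase. Set against B3LYP-D3(BJ)/def2-SVP, B3LYP/def2-SVP//B3LYP-D3(BJ)/def2-SVP moves the barrier, counted from the complex of the two partners, by 0.8 kcal/mol: the two values count as about the same; both barriers are in electronic energy in the gas phase.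

Now the basis set changes, and the functional with it. Three single points remain, all on the same new basis set. The one to take up now brings a barrier that comes to 6.8 kcal/mol in electronic energy above the complex of the two partners at PBE0-D3(BJ)/def2-TZVP//B3LYP-D3(BJ)/def2-SVP in the gas phase. Its ledger shows a reaction energy that comes to -65.1 kcal/mol in electronic energy between the minima at the two ends of the path at PBE0-D3(BJ)/def2-TZVP//B3LYP-D3(BJ)/def2-SVP in the gas phase. Set against B3LYP-D3(BJ)/def2-SVP, PBE0-D3(BJ)/def2-TZVP//B3LYP-D3(BJ)/def2-SVP lowers the barrier, counted from the complex of the two partners, by 2.5 kcal/mol; both barriers are in electronic energy in the gas phase.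

What do the remaining two say? The next one brings a barrier that comes to 10.7 kcal/mol in electronic energy above the complex of the two partners at ωB97X-D/def2-TZVP//B3LYP-D3(BJ)/def2-SVP in the gas phase. The whole step there shows a reaction energy that comes to -61.4 kcal/mol in electronic energy between the minima at the two ends of the path at ωB97X-D/def2-TZVP//B3LYP-D3(BJ)/def2-SVP in the gas phase. Set against B3LYP-D3(BJ)/def2-SVP, ωB97X-D/def2-TZVP//B3LYP-D3(BJ)/def2-SVP raises the barrier, counted from the complex of the two partners, by 1.4 kcal/mol; both barriers are in electronic energy in the gas phase.

The last single point on these geometries brings a barrier that comes to 9.9 kcal/mol in electronic energy above the complex of the two partners at ωB97M-V/def2-TZVP//B3LYP-D3(BJ)/def2-SVP in the gas phase. Its ledger for the whole step shows a reaction energy that comes to -61.8 kcal/mol in electronic energy between the minima at the two ends of the path at ωB97M-V/def2-TZVP//B3LYP-D3(BJ)/def2-SVP in the gas phase. Set against B3LYP-D3(BJ)/def2-SVP, ωB97M-V/def2-TZVP//B3LYP-D3(BJ)/def2-SVP moves the barrier, counted from the complex of the two partners, by 0.6 kcal/mol: the two values count as about the same; both barriers are in electronic energy in the gas phase.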